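Notes to self on what "the barrier" of this step means. Start from the drawing: `CCC(=O)/[CH:9]=[CH:2]/[O:1][CH2:4]/[CH:5]=[CH:6]/C`. O1 is an ether oxygen between the vinyl carbon C2 and the methylene C4. C9, the other vinyl carbon, carries a propanoyl group. On the allyl side, C5 sits between C4 and C6, and C6 carries a methyl group. In the product `CCC(=O)[C@@H:9]([C@@H:6](C)[CH:5]=[CH2:4])[CH:2]=[O:1]` C2 is an aldehyde carbon and C4 is a terminal methylene.

The bond changes as drawn: C9-C6 forms. O1-C4 breaks. C2-O1 rises to a double bond, and so does C4-C5. C9-C2 drops to a single bond, and so does C5-C6. At the transition state the reacting atoms form a ring of six atoms, in the boat shape, with the propanoyl carbonyl group s-cis to the C9-C2 bond.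

What would one say with the structures alone? The forecaster reasoned that O1 donates into the enone and that this stabilisation of the reactant should be partly given up on the way up. It thought that the acyl group on C9 would polarise the new bond and could bring the barrier below that of an unsubstituted system. The forecaster assumed a chair value as its baseline and expected a penalty for the boat on top of it. The s-cis placement of the propanoyl group was expected to add something further. For the reaction energy, the forecaster argued that trading a carbon-carbon pi bond for a carbon-oxygen pi bond should release energy. It reasoned that giving up the conjugated reactant for an unconjugated terminal alkene would take some of that release back.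

Now the numbers; the convention comes before them: what follows is electronic energy at ωB97M-V/def2-TZVP on geometries from B3LYP-D3(BJ)/def2-SVP in the gas phase wherever nothing else is named, with each barrier counted from the reactant at its lowest located minimum. The saddle point comes out with a 37.1 kcal/mol barrier in electronic energy above the reactant at its lowest located minimum at ωB97M-V/def2-TZVP//B3LYP-D3(BJ)/def2-SVP in the gas phase. On the height of the climb, the blind forecast of 32.0 kcal/mol for the barrier in electronic energy above the reactant at its lowest located minimum at ωB97M-V/def2-TZVP//B3LYP-D3(BJ)/def2-SVP in the gas phase came out 5.1 kcal/mol too low. The two sides are separated by a reaction energy of -11.0 kcal/mol in electronic energy between the separate, relaxed molecules of the two sides at ωB97M-V/def2-TZVP//B3LYP-D3(BJ)/def2-SVP in the gas phase. The blind forecast of -16.0 kcal/mol for the reaction energy in electronic energy between the separate, relaxed molecules of the two sides at ωB97M-V/def2-TZVP//B3LYP-D3(BJ)/def2-SVP in the gas phase came out 5.0 kcal/mol too low.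

Next, the kind of energy, one correction at a time. With the vibrational ground level included, going from electronic energy to electronic energy with zero-point energy at B3LYP-D3(BJ)/def2-SVP in the gas phase lowers the barrier, counted from the reactant at its lowest located minimum, by 1.6 kcal/mol. One kind onward, going from electronic energy to enthalpy at B3LYP-D3(BJ)/def2-SVP in the gas phase lowers the barrier, counted from the reactant at its lowest located minimum, by 1.9 kcal/mol. The free-energy version is a 36.3 kcal/mol barrier in free energy (harmonic, 1 atm) above the reactant at its lowest located minimum at ωB97M-V/def2-TZVP//B3LYP-D3(BJ)/def2-SVP in the gas phase. Treating the soft vibrations differently yields a 36.0 kcal/mol barrier in free energy (low modes after Grimme, 1 atm) above the reactant at its lowest located minimum at ωB97M-V/def2-TZVP//B3LYP-D3(BJ)/def2-SVP in the gas phase. The standard state of a free energy for dissolved species is a fixed concentration of one mole per litre in place of a fixed gas pressure. Quoted that way, the same saddle point has a 36.3 kcal/mol barrier in free energy (harmonic, 1 M) above the reactant at its lowest located minimum at ωB97M-V/def2-TZVP//B3LYP-D3(BJ)/def2-SVP in the gas phase.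

Finally, the starting point of the count. Walking the path back from the saddle point ends in a minimum of its own, and from there the calculation has a 35.8 kcal/mol barrier in electronic energy above the minimum at the reactant end of the path at ωB97M-V/def2-TZVP//B3LYP-D3(BJ)/def2-SVP in the gas phase.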